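What does the barrier of this step come to in two kinds of calculation, and what do I allow on a next step of its class?

Start with the groups on the reacting atoms in `CO[CH:9]=[C:6]=O.C1C[CH:7]=[CH:2]O1>>CO[C@@H:9]1[C:6](=O)[C@@H:2]2OCC[C@H:7]12`. The step drawn here, read from left to right, is a [2+2] cycloaddition of a ketene with an alkene to a cyclobutanone. In the ketene, C9 carries a methoxy group and one hydrogen and is double-bonded to C6, which also bears the carbonyl oxygen. The alkene is a five-membered ring of one oxygen and four carbons, with its double bond between C2 and C7. C2 is bonded directly to the ring oxygen and carries one hydrogen; C7 carries one hydrogen and is bonded to a ring methylene group. Two bonds form, C9-C7 and C6-C2. C9-C6 drops to a single bond, and C2-C7 drops to a single bond. The new four-membered ring of C9, C6, C2 and C7 shares the C2-C7 bond with the five-membered ring. In the product, C6 is a ketone carbon bonded to C9 and C2, and C9, C2 and C7 each keep one hydrogen on a saturated carbon.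

Geometries from B3LYP-D3(BJ)/def2-SVP; on them electronic energies in the gas phase, barriers from the separated molecules. +0.6 kcal/mol: by so much this step's barrier moves from M06-2X/def2-TZVP, 15.2 kcal/mol, to ωB97M-V/def2-TZVP, 15.8 kcal/mol. That move has a median of 0.0 kcal/mol in its class (76 steps computed alike) and runs from -0.5 kcal/mol to +0.5 kcal/mol in eight of ten: this step lies over the upper end of that span. A small median move, 0.0 kcal/mol: the allowance is what to mind; for a next step of this class computed alike, add the class's median to its barrier at M06-2X/def2-TZVP and allow 0.5 kcal/mol either way for the barrier at ωB97M-V/def2-TZVP: the sum lay that near in eight of ten or more of the steps counted. With nothing added this step's barriers at M06-2X/def2-TZVP and at ωB97M-V/def2-TZVP lie 0.6 kcal/mol apart; adding the median gives 15.2 kcal/mol and leaves 0.6 kcal/mol: outside the allowance. The 76 steps counted include this step.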